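`O=[N+]([O-])c1ccc([C:8]#[CH:2])cc1.C[B:5](C)[Cl:3]`

Three bonds have to change in this step: C8-B5 forms, C2-Cl3 forms and B5-Cl3 breaks. Drawn out, the reaction is `O=[N+]([O-])c1ccc([C:8]#[CH:2])cc1.C[B:5](C)[Cl:3]>>C[B:5](C)/[C:8](c1ccc([N+](=O)[O-])cc1)=[CH:2]\[Cl:3]`. The step drawn here, read from left to right, is a haloboration of an alkyne, boron and the halogen adding to one side over four centres.

Take the two starting materials in turn. The alkyne `[CH:2]#[C:8]c1ccc([N+](=O)[O-])cc1` has its triple bond between C8 and C2. C8 carries the benzene ring, with the nitro group at the opposite ring position, and C2 is the end carbon, carrying its one hydrogen. The boron partner `C[B:5](C)[Cl:3]` has two methyl groups on B5, and Cl3 is bonded to the same boron. Both methyl groups stay on B5 in the product `C[B:5](C)/[C:8](=[CH:2]\[Cl:3])c1ccc([N+](=O)[O-])cc1`. There B5 is bonded to C8 and Cl3 is bonded to C2, so the chlorine has moved from boron to carbon, and the triple bond between C8 and C2 is drawn as a double bond. C8 and C2 each gain one new partner, B5 on the one carbon and Cl3 on the other. The hydrogen on C2 and the ring on C8 stay where they were. No ring bond and no bond of the nitro group is touched in the drawing. A synthetic chemist planning with this product needs a height and a route for that move.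

First the ground rules for the bonds: bond orders are Wiberg bond orders in the IAO basis. For the energies, unless something else is named, an energy here is an electronic energy at B3LYP-D3(BJ)/def2-SVP in the gas phase and a barrier is counted from the complex of the two partners.

How high is the climb to the transition state? It comes out as a 25.0 kcal/mol barrier at B3LYP-D3(BJ)/def2-SVP in the gas phase, in electronic energy, above the complex of the two partners, with a 25.8 kcal/mol barrier at ωB97M-V/def2-TZVP//B3LYP-D3(BJ)/def2-SVP in the gas phase, in electronic energy, above the complex of the two partners beside it.

Where on the way does that transition state lie? The transition state is reached at 37% of the stretch of the path in which the bonds change. Look at C8-B5, C2-Cl3 and B5-Cl3 at that place: at 37% of the stretch of the path in which the bonds change, the electronic energy at B3LYP-D3(BJ)/def2-SVP in the gas phase is 25.0 kcal/mol above the complex of the two partners, with C8-B5 at 1.76 Å (bond order 0.55), C2-Cl3 at 2.36 Å (0.31), B5-Cl3 at 2.02 Å (0.71).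

How far have the bond changes come there? Judged by how far the bond changes have come at the transition state, 43% on average (under 40% early, over 60% late), the transition state is central; the per cent of the stretch says where it lies on the way, which is another measure.

Which of the two new bonds, C8-B5 or C2-Cl3, has come further there? At the transition state, C2-Cl3 is less advanced than C8-B5.

Do C2-Cl3 and B5-Cl3 change together or one after the other? Along the path C2-Cl3 and B5-Cl3 change together. The path has a single stage.

Next look at Cl3 and its two bonds: at 76% of the stretch of the path in which the bonds change, the electronic energy at B3LYP-D3(BJ)/def2-SVP in the gas phase is 4.9 kcal/mol above the complex of the two partners, with C8-B5 at 1.59 Å (bond order 0.88), C2-Cl3 at 1.82 Å (0.95), B5-Cl3 at 2.45 Å (0.23). From the point at 76% of that stretch the energy has 12.2 kcal/mol yet to fall to the minimum at the product end of the path. The calculation gives a -7.3 kcal/mol reaction energy at B3LYP-D3(BJ)/def2-SVP in the gas phase, in electronic energy, between the minima at the two ends of the path.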